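Look at what the forecaster had in hand: the structures and the bonds that change, and no number of any kind from the calculation. You have the same view now, so read the reaction with that in mind: `[Cl:5][c:3]1c(C(=O)N2CCN(C3CCCC3)C(C2)=O)nc2n1c(c(s2)Cl)CC(C)C.C1C[NH:4]CC1>>C1[NH+:4]([c:3]2n3c(nc2C(N2CCN(C(=O)C2)C2CCCC2)=O)sc(c3CC(C)C)Cl)CCC1.[Cl-:5]`. The drawing shows an attack of a neutral amine at a chlorine-bearing heteroaryl carbon. What can you read off the drawing? The substrate is a fused bicycle of two five-membered rings, and C3 sits in one of them, carrying Cl5. The pyrrolidine brings N4, its ring nitrogen. The C3-N4 bond forms and the C3-Cl5 bond breaks. On the right you find a cation with a positive formal charge on N4, beside a chloride ion.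

What would you say from that alone? The forecaster reasoned that charge must separate in the gas phase, with nothing to stabilise it. It reasoned that this would be the main burden on the barrier. The forecaster judged C3 a poor electrophile since the bridgehead nitrogen should feed its lone pair into the ring. The forecaster thought the amide carbonyl and the imine-type ring nitrogen would give moderate help. Chloride should leave reluctantly as an ion in the gas phase. A further cost in free energy should come from bringing two molecules together at standard pressure.

And what should the transition state look like? The forecaster pictured a transition state late for the attack of nitrogen, so N4 should be largely bonded to C3. The C3-Cl5 bond should be clearly stretched as well.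

Now turn to the calculation, and take the height of the barrier. OrbMol v2 (a neural network potential) yielded both geometries and energies. The scale is gas-phase free energy (298 K, 1 atm, low modes treated after Grimme), from the isolated molecules. For this step you get a 30.2 kcal/mol barrier. The blind guess of 44.0 kcal/mol for the barrier came out 13.8 kcal/mol too high. One starting conformer underlies the barrier.

What do the two molecules and the two bonds look like at the transition state? Charges and Wiberg bond orders were computed with GFN2-xTB. Take the molecules one at a time: the pyrrolidine has given up electron density at the transition state, and the substrate has taken up electron density at the saddle point. For the bonds, the same structure carries C3-N4 with a bond order of 0.54 in the transition structure and C3-Cl5 with a bond order of 0.89.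

Now put the bonds on the ruler, beginning with the one to nitrogen. In the product you have C3-N4 of length 1.43 Å in the path's last minimum, and at the saddle point you have a C3-N4 separation of 1.77 Å at the saddle. The guess of 1.65 Å for C3-N4 lay 0.12 Å too short.

What about the bond to chlorine? In the reactant you have C3-Cl5 at 1.70 Å at the reactant end, and at the transition state you have C3-Cl5 measuring 1.82 Å at the saddle point. The forecast of 2.25 Å for C3-Cl5 turned out 0.43 Å too long. The potential approximates ωB97M-V in def2-TZVPD. To match DFT on steps of this kind, the energy of the saddle point was lowered by three tenths of a kcal/mol. A hydrogen bond that is not drawn joins a hydrogen on nitrogen of the pyrrolidine to a carbonyl oxygen of the substrate at the transition state and at the end.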